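The same two molecules, the nitrone `C=C/[CH:8]=[N+:2](/C)[O-:5]` and the terminal alkyne `c1coc(C[C:7]#[CH:9])n1`, can join in two ways, and the paths differ in which alkyne carbon meets which end of the nitrone. In the nitrone, C8 carries the vinyl group and is doubly bonded to N2, and N2 bears a methyl group and the formally negative oxygen O5. In the alkyne, C9 is the terminal carbon with its hydrogen, while C7 carries the methylene link to the oxazole ring.

On the substituted carbon at carbon path, drawn as `C=C/[CH:8]=[N+:2](/C)[O-:5].c1coc(C[C:7]#[CH:9])n1>>C=C[C@@H:8]1[N:2](C)[O:5][CH:9]=[C:7]1Cc1ncco1`, C8-C7 forms and O5-C9 forms. The substituted alkyne carbon goes to the carbon end of the nitrone, and the terminal alkyne carbon goes to its oxygen. On the substituted carbon at oxygen path, drawn as `C=C/[CH:8]=[N+:2](/C)[O-:5].c1coc(C[C:7]#[CH:9])n1>>C=C[C@H:8]1[N:2](C)[O:5][C:7](Cc2ncco2)=[CH:9]1`, the pairing is crossed: C8-C9 forms and O5-C7 forms. Each path makes two new bonds and closes a ring of five atoms, made up of C8, N2, O5 and the two alkyne carbons. In both products, C8-N2 drops to a single bond and the triple bond of the alkyne becomes a double bond in the ring. The vinyl group stays on C8, and the methyl group stays on N2. The products differ in where the methylene-linked oxazole ends up: `C=C[C@H:8]1[C:7](Cc2ncco2)=[CH:9][O:5][N:2]1C` has it on the ring carbon bonded to C8, and `C=C[C@@H:8]1[CH:9]=[C:7](Cc2ncco2)[O:5][N:2]1C` has it on the ring carbon bonded to O5.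

Several things stay open. How far have the new bonds come at each transition state? What barrier does each path have from the shared starting point? And what, at the level of the atoms, can be said to set the two transition states apart?

For the bonds and atoms discussed here, bond orders are Wiberg bond orders in the IAO basis and charges are IAO charges, at B3LYP-D3(BJ)/def2-SVP. Take the pairing of C7 with C8 to begin with. C8-C7 has covered 32% of the way to its product bond order at the transition state of the substituted carbon at carbon path, and O5-C9 has covered 36% of the way to its product bond order. Put as a plain statement about this pair of bonds, at the transition state of the substituted carbon at carbon path, O5-C9 and C8-C7 are about equally far along. The crossed pairing comes next. C8-C9 has covered 34% of the way to its product bond order at the transition state of the substituted carbon at oxygen path, and O5-C7 has covered 31% of the way to its product bond order. As for the position of the saddle point along each route, the transition state is early in both paths.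

How high do these two transition states stand? From here on, unless something else is named, barriers are counted from the separated molecules and given in electronic energy, in the gas phase, at ωB97M-V/def2-TZVP//B3LYP-D3(BJ)/def2-SVP. Both paths start from the same pair of molecules, and the barrier in electronic energy above the separated molecules at ωB97M-V/def2-TZVP//B3LYP-D3(BJ)/def2-SVP in the gas phase on the substituted carbon at carbon path, 12.3 kcal/mol, and that on the substituted carbon at oxygen path, 13.0 kcal/mol, are about the same. Expressed as a gap, the barrier in electronic energy above the separated molecules at ωB97M-V/def2-TZVP//B3LYP-D3(BJ)/def2-SVP in the gas phase of the substituted carbon at oxygen path and that of the substituted carbon at carbon path lie 0.7 kcal/mol apart, which counts as about the same. As for a verdict between them, the substituted carbon at carbon path and the substituted carbon at oxygen path lie too close to name a winner. Each path ends at its own ring product, and for these two products the reaction energy in electronic energy between the separate, relaxed molecules of the two sides at ωB97M-V/def2-TZVP//B3LYP-D3(BJ)/def2-SVP in the gas phase on the substituted carbon at carbon path, -46.5 kcal/mol, is higher than that on the substituted carbon at oxygen path, -47.7 kcal/mol.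

What do the atoms look like at the two saddle points? The nitrone carbon offers the direct comparison: the charge on C8 at the transition state of the substituted carbon at carbon path, -0.03 e, and that at the transition state of the substituted carbon at oxygen path, -0.03 e, are about the same. Next comes -0.41 e on O5 at the transition state of the substituted carbon at carbon path, set beside -0.43 e on O5 at the transition state of the substituted carbon at oxygen path. The alkyne carbons have swapped partners between the paths, and each deserves a look. The calculation has -0.09 e on C7 at the transition state of the substituted carbon at carbon path and -0.14 e on C9. For the crossed pairing it has 0.03 e on C7 at the transition state of the substituted carbon at oxygen path and -0.27 e on C9.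

The method used for the geometries supplies a second pair of barriers, and the barrier in electronic energy above the separated molecules at B3LYP-D3(BJ)/def2-SVP in the gas phase on the substituted carbon at oxygen path, 9.5 kcal/mol, is higher than that on the substituted carbon at carbon path, 7.7 kcal/mol.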